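`[N-:3]=[N+:2]=[O:5].C1CC1[CH:6]=[CH2:4]`

Straight from the drawing: a cyclopropyl group on C6 of the alkene, a plain methylene end at C4, and on the other partner an open chain of three atoms, N3, N2, O5: `[N-:3]=[N+:2]=[O:5].C1CC1[CH:6]=[CH2:4]>>C1CC1[C@@H:6]1[O:5][N:2]=[N:3][CH2:4]1`.

As drawn, from left to right, this step is a 1,3-dipolar cycloaddition of nitrous oxide to an alkene.

Nitrous oxide is drawn with the formal negative charge on the terminal nitrogen N3, the formal positive charge on the central nitrogen N2, O5 at the other end, and a double bond on each side of N2. The alkene has its double bond between C6 and C4. Two bonds form: O5-C6 at the substituted carbon and N3-C4 at the methylene end. C6-C4 drops to a single bond, and O5-N2 drops to a single bond too. The product is an uncharged five-membered ring, running O5, N2, N3, C4, C6, with a double bond between the two nitrogens and a stereocentre at C6.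

The barriers told here are electronic energies, all at B3LYP-D3(BJ)/def2-SVP; as its zero a barrier has the separated molecules; the geometries are those optimised in the gas phase, and a solvent model enters by single-point energies on them.

For this step the calculation gives a barrier of 22.1 kcal/mol in a conductor-like polarizable continuum model of acetonitrile and of 20.7 kcal/mol in the SMD (solvation model based on density) continuum model of acetonitrile; that makes a shift of -1.4 kcal/mol.

Across the 284 steps counted in this class, a median shift of -1.5 kcal/mol is found, and a span of -1.9 kcal/mol to -1.2 kcal/mol for eight of ten; this step belongs to those counted and lies within that span.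

Where a further step of this class comes in, take 1.5 kcal/mol off the value in the conductor-like model of acetonitrile, and the result estimates that step's barrier in the SMD model of acetonitrile; the margin on that is 0.4 kcal/mol, the span's greatest distance from the median; such a margin leaves each model's own error aside.

With this step's own numbers the rule reads 22.1 kcal/mol less 1.5 kcal/mol, or 20.6 kcal/mol, and the calculation in the SMD model of acetonitrile has 20.7 kcal/mol; the gap, 0.1 kcal/mol, lies inside the margin; had nothing been taken off, 1.4 kcal/mol would lie between the two.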